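The question is how far along its path the saddle point of this step lies, and where that stands among the steps of its class.

In `CO[C:8](=[O:6])[CH2:1][Si:5](C)(C)C>>CO[C:8]([O:6][Si:5](C)(C)C)=[CH2:1]`, the reacting carbon C1 is a methylene group that carries a trimethylsilyl group through Si5 and is joined to C8. C8 is the carbonyl carbon of a methyl ester: it bears the doubly bonded oxygen O6 and a methoxy group. Si5 bears three methyl groups beside its bond to C1. In the reactant, O6 is bonded to C8 alone.

The step drawn here, read from left to right, is a 1,3-shift of a silyl group from carbon to oxygen.

The reactant is methyl trimethylsilylacetate, an ester with silicon on the carbon next to its carbonyl group. The product is an isomer of it, a silyl ketene acetal. In the product, C1 is a terminal methylene group, and C8 bears this methylene group through a double bond, the methoxy group, and O6 through a single bond. O6 now links C8 to Si5.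

Going through the labelled atoms from one side of the arrow to the other gives the bond changes. Si5-O6 forms, a new bond between the silicon and the former carbonyl oxygen. Si5-C1 breaks. C1-C8 rises to a double bond. C8-O6 drops to a single bond. One bond forms and one breaks, while the other two change their order, and all four changes belong to the same step.

The remaining groups keep their places as drawn. The three methyl groups remain on Si5, the methoxy group remains on C8, and the two hydrogens remain on C1. Neither structure has a formal charge. The connections of the four reacting atoms can be read as two chains. In the reactant they run from Si5 through C1 and C8 to O6, and in the product from C1 through C8 and O6 to Si5. The silicon thus passes from one end of the three-atom unit of C1, C8 and O6 to its other end.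

At B3LYP-D3(BJ)/def2-SVP in the gas phase: electronic energies, counted from the minimum at the reactant end of the path; a bond's progress is the share made of its change in Wiberg bond order between the path's two ends.

This step's barrier is 40.7 kcal/mol and its reaction energy +8.3 kcal/mol.

The saddle point has Si5-O6 at 1.96 Å (bond order 0.41) and Si5-C1 at 2.34 Å (bond order 0.35).

The 56 steps of its class, computed alike, have a median of 54% for how far the two forming and breaking bonds have come at the saddle point, and eight of ten lie between 52% and 55%; here it is 57% on the mean: this step lies over the upper end of that span.

Cut in two at their median reaction energy, -7.7 kcal/mol, these steps stand so: the more downhill half has its saddle points at a median of 54%, the other half at 54%: within a point of each other: in this class the two halves do not part; this step is of the less downhill half.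

Its class beside two others computed alike, in the order of their median reaction energies; each gives that median and the median of how far the bonds have come at the saddle points: a 1,3-dipolar cycloaddition of a nitrile sulfide to an alkene, 662 steps: -34.8 kcal/mol, 27%; this step's class, 56 steps: -7.7 kcal/mol, 54%; an uncatalysed transfer of two hydrogens from an alcohol to an imine, 38 steps: +2.2 kcal/mol, 52%.

On a next step of this step's class allow for 2 points to either side of the class's median: eight of ten or more of its steps lie within that. At the more reliable ωB97M-V/def2-TZVP the median reaction energy for the 1,3-dipolar cycloaddition of a nitrile sulfide to an alkene would be about -45 kcal/mol in place of -34.8 kcal/mol.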